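Start at the reactant end of the path, before any bond has started to change. The whole step, with its reacting atoms labelled, is `COC(=O)[C:4]1=[CH:5][C@H:3]2C[C@@](C)(C(F)(F)F)[C@@H:1]1[O:9][C:8]2=O>>COC(=O)[C:4]1=[CH:1][C@](C)(C(F)(F)F)C[CH:3]=[CH:5]1.O=[C:8]=[O:9]`. The step drawn here, read from left to right, is a retro-Diels-Alder loss of carbon dioxide from the bicyclic adduct of a 2-pyrone and an alkene.

The starting material is `COC(=O)[C:4]1=[CH:5][C@H:3]2C[C@@](C)(C(F)(F)F)[C@@H:1]1[O:9][C:8]2=O`, a bicyclic lactone, and I read it as I read any intermediate on a route plan: ring first, then what hangs on it. Six carbons make up the carbocycle: C1, C4, C5, C3, then a methylene carbon and a quaternary carbon that is bonded back to C1. C1 and C3 are the two bridgeheads, and each carries one hydrogen. Three links run between them. One is C4 and C5, joined by a double bond. One is the methylene carbon and the quaternary carbon. The third is the lactone link, with C1 bonded to O9, O9 bonded to C8 and C8 bonded to C3. C8 also carries a carbonyl oxygen.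

Now the groups at the reacting atoms. C4 carries the methyl ester group and is bonded directly to the bridgehead C1. C5 carries one hydrogen and is bonded to the bridgehead C3. The quaternary carbon next to C1 carries a methyl group and a trifluoromethyl group. The methylene carbon next to C3 carries two hydrogens.

Read from left to right, two bonds break: C3-C8 and C1-O9. C8 leaves with both of its oxygens as `O=[C:8]=[O:9]`, and in that small molecule O9-C8 rises to a double bond. The carbocycle stays behind as `COC(=O)[C:4]1=[CH:1][C@](C)(C(F)(F)F)C[CH:3]=[CH:5]1`, a cyclohexadiene. In that ring C3-C5 rises to a double bond and C4-C1 rises to a double bond, while C5-C4 drops to a single bond. The product ring therefore holds a diene running from C1 through C4 and C5 to C3, with the ester group on the inner carbon C4. The quaternary carbon now stands next to the double-bond carbon C1, and the methylene carbon stands next to the double-bond carbon C3. The methyl ester group, the methyl group and the trifluoromethyl group stay where they were drawn.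

Counted from the minimum at the reactant end of the path, the energies are electronic, at B3LYP-D3(BJ)/def2-SVP in the gas phase; how far a bond has come is measured by the share made of its change in Wiberg bond order from end to end of the path. This step's barrier is 33.1 kcal/mol and its reaction energy -7.8 kcal/mol. At the saddle point C3-C8 measures 1.82 Å (bond order 0.55) and C1-O9 measures 2.15 Å (bond order 0.29). 55%: so far, on the mean, the two breaking bonds have come at the saddle point; over 246 steps of the class, computed alike, the median is 54%, and the middle eight tenths run from 53% to 55%: this step lies at the upper edge of that span, within a point of its end. Of these steps the half with a reaction energy of -9.5 kcal/mol or under has its saddle points at a median of 54%, the other half at 54%: within a point of each other: in this class the two halves do not part; this step is of the less downhill half. Over 167 classes computed alike the classes' saddle points lie at a median of 26% in the most downhill third of the classes, by their median reaction energies (-107.9 kcal/mol to -35.0 kcal/mol), of 39% in the middle third and of 51% in the third at the uphill end (-7.8 kcal/mol to +38.4 kcal/mol); this step's class, at -9.5 kcal/mol, stands in the middle third; for related steps textbooks know this direction, the more downhill the earlier the saddle point, as the Hammond postulate. In 0 of every 100 steps of this step's class the bond that stands in C3-C8's place is further along at the saddle point than the one in C1-O9's, in 100 the other way round; in 0 the two are level or no call can be made; in this step C1-O9 is the further along. Within one point of the median of this step's class: there lie eight of ten or more of its steps, and so much a next step of the class has to allow for.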